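Reading the drawing: in the alkyne `OC[C:9]#[CH:7]`, the hydroxymethyl group sits on C9, the inner carbon of the triple bond, while C7 at the chain end carries one hydrogen. The other molecule is methanesulfenic acid, `C[S:3][OH:4]`, with a methyl group on S3; S3 is singly bonded to O4, and O4 carries H4. Note to self: the hydrogen goes to the substituted carbon, the sulfur to the end carbon. O4-H4 breaks and H4 moves over to C9, where C9-H4 forms; in the same step C7-S3 forms, joining the sulfur to the chain end. C9-C7 drops to a double bond. The product is the vinyl sulfoxide `C[S@:3](/[CH:7]=[CH:9]/CO)=[O:4]`: S3 now bears C7 and a doubly bonded O4, and it is a stereogenic centre as drawn, while C9 bears the former H4 and C7 bears S3 across the new carbon-carbon double bond.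

For this reaction's class there is a card (the numbers of one class's reactions, counted together), made from 43 reactions that we computed ourselves; as drawn, each is a syn addition of a sulfenic acid to an alkyne over five centres, giving the vinyl sulfoxide; they all pair a terminal alkyne with methanesulfenic acid or another sulfenic acid; where a reaction has more than one path, the card counts the one that forms the new stereogenic double bond in the (E) form. Among the card's reactions the group on the triple bond and the group on the sulfur of a sulfenic acid change; that is all in which they differ as drawn. The level is ωB97M-V/def2-TZVP//B3LYP-D3(BJ)/def2-SVP in the gas phase, the energies are electronic, and a barrier counts from the separated molecules. The barriers on the card centre on a median of 14.5 kcal/mol and, for eight of ten, stay between 9.9 kcal/mol and 17.8 kcal/mol. On its own members, one left out at a time, the card's estimate errs by 2.6 kcal/mol on the mean and stays within two kcal/mol for 42% of them. For this reaction the estimate, the median of the other members, is 14.6 kcal/mol. For this reaction the calculation gives a barrier of 13.0 kcal/mol. This reaction's barrier falls inside the span of eight of ten of the card's barriers. The estimate is 1.6 kcal/mol too high; this miss is smaller than the card's mean error, 2.6 kcal/mol. At the saddle point, eight of ten of the card's reactions show C9-H4 at 1.41 Å to 1.57 Å; estimate 1.49 Å, calculation 1.51 Å; eight of ten of the card's reactions show C7-S3 at 2.28 Å to 2.38 Å; estimate 2.33 Å, calculation 2.32 Å; eight of ten of the card's reactions show O4-H4 at 1.09 Å to 1.19 Å; estimate 1.14 Å, calculation 1.12 Å.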